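`C=C/[C:7](N)=[C:2](/[C:3]#N)[OH:1]`

Student: How high is the barrier of this step, and what do I allow for on a next step of its kind?

Tutor: C7-C3 has to form and C2-C3 has to break in `C=C/[C:7](N)=[C:2](/[C:3]#N)[OH:1]>>[H]/[O+:1]=[C-:2]\[C:7](N)(C=C)[C:3]#N`. The steps classed with this one are steps that start from one molecule, taken from a public data set and computed anew; they share one pattern of bonds with it: a carbon-carbon bond forms, a carbon-carbon bond breaks, a carbon-oxygen single bond becomes a double bond and a carbon-carbon double bond becomes a single bond. The class takes in which changing bonds share an atom and leaves out all else in a structure; in size the members go up to 10 non-hydrogen atoms. The reactant is an open-chain enol, and the product is an isomer of it. In the reactant, C2 carries the hydroxyl oxygen O1 and the cyano carbon C3, and a double bond joins it to C7. C7 carries an amino group and a vinyl group. Two further bonds change on C2: C2-C7 drops to a single bond, and C2-O1 rises to a double bond. At the saddle point C2, C3 and C7 form a three-membered ring, and O1 lies outside it. In the product, C7 bears four groups: the amino group, the vinyl group, the cyano group and C2. C2 is now bonded to O1 and C7 alone and carries a formal negative charge, while O1, with its hydrogen, carries a formal positive charge. On geometries from B3LYP-D3(BJ)/def2-SVP throughout: electronic energies in the gas phase, with barriers from the minimum at the reactant end of the path. At B3LYP-D3(BJ)/def2-SVP this step's barrier is 73.9 kcal/mol, at ωB97M-V/def2-TZVP 70.6 kcal/mol: a move by -3.3 kcal/mol. For that change the class's median is -2.7 kcal/mol over 73 steps computed alike; eight of ten lie between -4.4 kcal/mol and -0.3 kcal/mol; this step lies inside that span. The barrier at ωB97M-V/def2-TZVP of a next step computed alike is estimated by its barrier at B3LYP-D3(BJ)/def2-SVP with the class's median added, give or take 2.4 kcal/mol: in the class itself that held for eight of ten or more of the steps. With nothing added this step's barriers at B3LYP-D3(BJ)/def2-SVP and at ωB97M-V/def2-TZVP lie 3.3 kcal/mol apart; with the median added the sum reads 71.2 kcal/mol and misses by 0.6 kcal/mol: within the allowance. This step is itself among the 73 steps counted.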